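The first thought on seeing `CO/[CH:3]=[CH:9]\[CH:6]=[CH2:2].c1coc([CH:1]=[O:7])n1>>CO[C@@H:3]1[CH:9]=[CH:6][CH2:2][O:7][C@@H:1]1c1ncco1` is of a new six-membered ring, with the methoxy group on C3 and the five-membered ring on C1. The forecaster reasoned at once that the methoxy group would make the four-carbon chain electron-rich. It reasoned that the five-membered ring would make the aldehyde carbon C1 more electrophilic. The forecaster concluded that this polarity should make the two new bonds unequal at the transition state. It expected C3-C1 to be the shorter of the two, since it mistook a methoxy-bearing carbon and a carbonyl carbon for the natural pair, when the methoxy group in fact makes the far carbon, C2, the nucleophilic end. It expected C2-O7 to stay noticeably longer, closing late once charge had built up.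

The height of the barrier came next in the forecaster's reasoning. The forecaster argued that an aldehyde would be a weaker partner than an alkene bearing strong acceptors. It thought that the carbonyl oxygen would get no help in the absence of a catalyst. It also reasoned that joining C1 to the methoxy-bearing carbon and O7 to the methylene end would give up some of the best orbital match. From these points the forecaster guessed a figure for the barrier. The forecaster judged that one advanced bond and one long bond would leave the transition state central overall.

Now to the drawing itself. The step drawn here, read from left to right, is a hetero-Diels-Alder reaction of a diene with a heterodienophile. In this drawing, partner A is `[CH2:2]=[CH:6]/[CH:9]=[CH:3]\OC`, which bears C2, C3, C6 and C9, and partner B is `[O:7]=[CH:1]c1ncco1`, which bears C1 and O7. Two bonds form, C3-C1 and C2-O7. C9-C6 rises to a double bond, while C3-C9, C6-C2 and C1-O7 each drop to a single bond. The new ring holds five carbons and one oxygen, and the methylene end C2 ends up attached to O7.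

The calculation finds that the path runs in one stage. Start with the carbon-carbon bond at the saddle point. The optimised structure has C3-C1 at 2.19 Å at the transition state, and the forecast of 2.05 Å for C3-C1 proved 0.14 Å too short, which counts as a hit. For the carbon-oxygen closure the same structure has C2-O7 at 1.86 Å; the forecast of 2.45 Å for C2-O7 proved 0.59 Å too long. In the finished ring the two new bonds stand at C3-C1 at 1.55 Å at the product end of the path and C2-O7 at 1.41 Å.

Distances are one measure, and bond orders give another. Charges are IAO charges and bond orders are Wiberg bond orders in the IAO basis, at B3LYP-D3(BJ)/def2-SVP. For the two new bonds, the bond order of C3-C1 at the transition state, 0.39, is smaller than that of C2-O7, 0.48. Along the chain of partner A the saddle point carries C3-C9 with a bond order of 1.33 at the transition state, C9-C6 with a bond order of 1.50 and C6-C2 with a bond order of 1.34. The carbonyl group of partner B comes with C1-O7 with a bond order of 1.36. How far have the new bonds come? C3-C1 has made 41% of its change in bond order, and C2-O7 has made 50% of its change in bond order. The two forming bonds have made 46% of their change in bond order on average, with a synchronicity of 0.90 at the transition state. The blind forecast that the transition state would be central holds: the transition state is central.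

Now the energies. The setting, unless another is named: electronic energy, ωB97M-V/def2-TZVP//B3LYP-D3(BJ)/def2-SVP, the gas phase, with a barrier measured from the separated molecules. The transition state computed for this step is the exo one; the endo one lies lower in energy. The frontier orbitals come first: partner A has the HOMO of partner A at -5.6 eV at B3LYP-D3(BJ)/def2-SVP, and partner B has the LUMO of partner B at -2.3 eV at B3LYP-D3(BJ)/def2-SVP. Across the pair, the gap from the HOMO of partner B to the LUMO of partner A at B3LYP-D3(BJ)/def2-SVP, 7.0 eV, is larger than the gap from the HOMO of partner A to the LUMO of partner B at B3LYP-D3(BJ)/def2-SVP, 3.2 eV.

Bending the two molecules into shape has its price. The electronic distortion energy of partner A at B3LYP-D3(BJ)/def2-SVP in the gas phase, 32.2 kcal/mol, is larger than that of partner B, 13.3 kcal/mol. The 32.2 kcal/mol of electronic energy to distort partner A, the 13.3 kcal/mol of electronic energy to distort partner B and the electronic interaction energy of -21.6 kcal/mol between them add up to the barrier of 23.9 kcal/mol in electronic energy above the separated molecules at B3LYP-D3(BJ)/def2-SVP in the gas phase. The step as a whole comes with a reaction energy that comes to -22.8 kcal/mol in electronic energy between the separate, relaxed molecules of the two sides at ωB97M-V/def2-TZVP//B3LYP-D3(BJ)/def2-SVP in the gas phase.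

A chemist choosing a solvent will ask about the medium. Going from the gas phase to the SMD (solvation model based on density) continuum model of acetonitrile at B3LYP-D3(BJ)/def2-SVP, in electronic energy, raises the barrier, counted from the separated molecules, by 1.3 kcal/mol. For the other solvent on hand, going from the gas phase to the SMD (solvation model based on density) continuum model of toluene at B3LYP-D3(BJ)/def2-SVP, in electronic energy, moves the barrier, counted from the separated molecules, by 0.8 kcal/mol: the two values count as about the same.

That leaves the height of the barrier, with the same structures handed to several methods. Keeping the structures of the saddle point and of the minima on both sides as B3LYP-D3(BJ)/def2-SVP gave them, the barrier in electronic energy above the separated molecules in the gas phase is 23.9 kcal/mol at B3LYP-D3(BJ)/def2-SVP, 33.1 kcal/mol at B3LYP/6-31G(d), 21.9 kcal/mol at PBE0-D3(BJ)/def2-SVP, 31.5 kcal/mol at ωB97X-D/def2-TZVP and 28.9 kcal/mol at ωB97M-V/def2-TZVP. The blind forecast of 27.0 kcal/mol for the barrier in electronic energy above the separated molecules at ωB97M-V/def2-TZVP//B3LYP-D3(BJ)/def2-SVP in the gas phase proved 1.9 kcal/mol too low, which counts as a hit.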